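A: Start with the reactants as drawn, `CO/[CH:4]=[CH:1]/[O:2][CH2:8]/[CH:5]=[CH:3]\C` and `C[Si](C)(C)/[CH:4]=[CH:1]/[O:2][CH2:8]/[CH:5]=[CH:3]\C`. C4 carries a methoxy group in the first and a trimethylsilyl group in the second, and the two differ in that group alone. C3 carries a methyl group in both. C4-C3 forms and O2-C8 breaks. C1-O2 rises to a double bond, as does C8-C5, while C4-C1 and C5-C3 drop to single bonds. The reacting atoms form a ring of six atoms, a boat in both members. The varied group thus sits directly on an atom that gains a bond.

B: What would one have said from the structures alone?

A: The forecaster reasoned that O2-C8 would break ahead of C4-C3 forming. The forecaster pictured negative charge gathering on C4 and the oxygen. It expected the methoxy group to push electron density onto C4 and destabilize that charge. It expected two oxygens on one double bond to stabilize the methoxy reactant. It reasoned that silicon would stabilize negative charge on the adjacent carbon. It expected no comparable stabilization of the silyl reactant. The forecaster concluded that the trimethylsilyl member would have the lower barrier, by a definite gap. The level is ωB97M-V/def2-TZVP//B3LYP-D3(BJ)/def2-SVP in the gas phase and the energies are given in electronic energy, unless something else is named; a barrier is counted from the reactant at its lowest located minimum. The blind forecast that the trimethylsilyl member would have the lower barrier does not hold: the barrier in electronic energy above the reactant at its lowest located minimum at ωB97M-V/def2-TZVP//B3LYP-D3(BJ)/def2-SVP in the gas phase for the trimethylsilyl member, 38.8 kcal/mol, is higher than that for the methoxy member, 35.5 kcal/mol. On the size of the gap, the blind forecast of 3.0 kcal/mol for the gap by which the trimethylsilyl member would lie below the other, both barriers taken in electronic energy above the reactant at its lowest located minimum at ωB97M-V/def2-TZVP//B3LYP-D3(BJ)/def2-SVP in the gas phase, came out 6.3 kcal/mol too large.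

B: How do the two barriers stand, from one member to the other?

A: In the calculation, the barrier in electronic energy above the reactant at its lowest located minimum at ωB97M-V/def2-TZVP//B3LYP-D3(BJ)/def2-SVP in the gas phase of the trimethylsilyl member lies 3.3 kcal/mol above that of the methoxy member.

B: The group sits on C4. What does each transition state look like at C4-C3, and then at O2-C8?

A: Charges are IAO charges and bond orders are Wiberg bond orders in the IAO basis, at B3LYP-D3(BJ)/def2-SVP. The two members are about the same in the share of its change in bond order that C4-C3 has made, the share of its change in bond order that O2-C8 has made and the charge on O2, all at the transition state. Within each member, O2-C8 is further along than C4-C3 at the transition state of the methoxy member, and O2-C8 is further along than C4-C3 at the transition state of the trimethylsilyl member.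

B: Where on the path do they stand?

A: The transition state is central in both members.

B: What charge sits on C4 itself?

A: The charge on C4 at the transition state of the methoxy member, 0.02 e, is more positive than that at the transition state of the trimethylsilyl member, -0.49 e.

B: And on C8 and C3, the two ends of the allyl part?

A: The charge on C8 at the transition state of the methoxy member, -0.17 e, is more negative than that at the transition state of the trimethylsilyl member, -0.14 e. At the other end, the charge on C3 at the transition state of the methoxy member, -0.08 e, is more negative than that at the transition state of the trimethylsilyl member, -0.04 e.

B: Where does the step end?

A: For the whole step, the reaction energy in electronic energy between the separate, relaxed molecules of the two sides at ωB97M-V/def2-TZVP//B3LYP-D3(BJ)/def2-SVP in the gas phase for the trimethylsilyl member, -14.4 kcal/mol, is higher than that for the methoxy member, -19.0 kcal/mol.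

B: And the barriers at the level used for the geometries?

A: Computed directly, the barrier in electronic energy above the reactant at its lowest located minimum at B3LYP-D3(BJ)/def2-SVP in the gas phase for the methoxy member, 27.5 kcal/mol, is lower than that for the trimethylsilyl member, 32.1 kcal/mol.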